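`N#CC/[CH:1]=[CH:5]/[CH2:4][B:7](Cl)Cl>>N#CC[C@H:1]([CH:5]=[CH2:4])[B:7](Cl)Cl`

`Clc1ccccc1/[CH:1]=[CH:5]/[CH2:4][B:7](Cl)Cl>>Clc1ccccc1[C@H:1]([B:7](Cl)Cl)[CH:5]=[CH2:4]`

The two reactions shown share their class: either one, taken from left to right as drawn, is a 1,3-borotropic shift of an allylboron compound.

The cyanomethyl member and the 2-chlorophenyl member share one reacting core: a three-carbon chain C1, C5, C4 and a boron atom B7 that carries two chlorine atoms. On the left-hand side of each reaction, B7 is bonded to the methylene carbon C4, and a double bond joins C1 and C5. The right-hand side has the new bond B7-C1 and has lost B7-C4; C4-C5 rises to a double bond and C5-C1 drops to a single bond, which leaves C4 as a terminal methylene end. The one group changed from member to member stands on C1: a cyanomethyl group in the cyanomethyl member, a 2-chlorophenyl group in the 2-chlorophenyl member. On the left-hand side it sits on an alkene carbon, on the right-hand side on the carbon that bears B7 and C5; on both sides it is attached directly to an atom whose bonds change. In the cyanomethyl member, the group's methylene carbon is bonded to C1 and carries the cyano group. In the 2-chlorophenyl member, a ring carbon is bonded to C1 and the chlorine sits on the neighbouring ring carbon.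

Reactants and products keep the structures optimised at B3LYP-D3(BJ)/def2-SVP, where their harmonic frequencies are computed as well; only the kind of energy changes; level and medium stay B3LYP-D3(BJ)/def2-SVP and the gas phase; both reaction energies are defined alike: the difference between the reactant and the product, each at its lowest located minimum, with the left-hand side subtracted; which member has the lower, that is the more negative, reaction energy is said only for differences above 1.0 kcal/mol; each free energy is that of ideal gases at 1 atm and 298.15 K. The cyanomethyl member's reaction energy in electronic energy amounts to 1.7 kcal/mol, the 2-chlorophenyl member's to 3.2 kcal/mol: the cyanomethyl member is lower in reaction energy by 1.5 kcal/mol. For the reaction energy in free energy the calculation returns 2.8 kcal/mol for the cyanomethyl member and 4.3 kcal/mol for the 2-chlorophenyl member; the two differ by 1.5 kcal/mol, with the cyanomethyl member the lower. Subtracting the cyanomethyl member's reaction energy from the 2-chlorophenyl member's gives the energy of a formal exchange: the 2-chlorophenyl member's reaction forwards, the cyanomethyl member's backwards. The step from electronic energy to free energy changes the reaction energy of the cyanomethyl member by +1.1 kcal/mol and that of the 2-chlorophenyl member by +1.1 kcal/mol; the difference is +1.5 kcal/mol both times: unchanged to the tenth. The count for this class covers 128 pairs built from 93 reactions: by size, reaction energies shift by 0.7 kcal/mol in the median and differences change by 1.3 kcal/mol; eight in ten differences change by no more than 2.0 kcal/mol; 103 pairs can be ranked in electronic energy, and in free energy the ranking is unchanged in 96, reversed in none and lost, as too close, in 7; this pair is one of the pairs counted for the class. If a further pair from the class is to be judged, no correction is applied: the difference in electronic energy is taken over in free energy, and eight times out of ten that misses by 2.0 kcal/mol or less; the ranking is kept in 96 of 103 ranked pairs; single reaction energies are shifted no more than differences in this class: 0.7 kcal/mol against 1.3 kcal/mol in the median; agreement between the two settings is counted; the accuracy of the harmonic treatment is a separate matter. The rule holds exactly here: the difference is the same to the tenth at both settings; the ranking is the same both times: the cyanomethyl member lies lower in electronic energy and in free energy.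

How often such an estimate holds was counted on some computed cases of the class; for further cases it may hold less often.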